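The forecaster could see the drawn molecules and which bonds change, and it could see no energy and no length from any calculation. The reaction as drawn is `C1(=N/N=C/[c:3]2ccc3[c:1]([cH:2]2)OCO3)/SCC(N1CN1C(c2c(C1=O)cccc2)=O)=O.[CH3:5]>>N(=C\[C:3]1[C@@H:2]([C:1]2OCOC=2C=C1)[CH3:5])/N=C1\SCC(=O)N1CN1C(=O)c2c(cccc2)C1=O`. What happens here is an addition of a small carbon radical to a ring carbon of a six-membered aromatic ring. The substrate is a long molecule. An imide nitrogen is joined through one methylene carbon to the nitrogen of a five-membered ring that holds sulfur, and from that ring a chain of two nitrogens and one carbon reaches the six-membered ring under attack. That chain stands on C3. C1 carries an oxygen of the fused five-membered ring with its two oxygens, and C2 lies between C1 and C3. One bond forms as drawn, C2-C5, and it joins the methyl carbon C5 to C2. In the product, C2 carries both its hydrogen and the methyl group, and the drawing puts the unpaired electron on C3.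

The forecaster reasoned that the addition would have a real barrier, because the ring should begin to lose its aromatic stabilisation at the saddle point. It expected spin on C3 to spread into the carbon-nitrogen double bond of the side chain. That should ease the barrier somewhat. The lone pairs of the ring oxygens should help too. The forecaster reasoned that joining two species into one would add a free-energy cost for lost translation and rotation. It expected an early transition state, with the methyl carbon at a good distance from C2. The forecaster argued that the conjugation would give that transition state slight help.

Behind coordinates and energies stands OrbMol v2 (a neural network potential). From here on, counting starts at the isolated molecules, in gas-phase free energy (low modes treated after Grimme, 298 K, 1 atm). The addition at C2 faces a barrier that comes to 16.6 kcal/mol. The blind forecast of 17.0 kcal/mol for the barrier was 0.4 kcal/mol too high. The step as a whole comes with a reaction energy that comes to -7.4 kcal/mol between the separate, relaxed molecules of the two sides. The path began from a single initial conformer.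

Now the geometry around the attacked carbon. The two ring bonds at C2 appear in the calculation with a C3-C2 distance of 1.41 Å at the reactant end of the path and C1-C2 measuring 1.36 Å in the path's first minimum. On the other side of the reaction the computed structure has C3-C2 of length 1.51 Å in the path's last minimum and C1-C2 measuring 1.48 Å at the product end, alongside C2-C5 measuring 1.55 Å at the path's end. The transition state itself has C3-C2 of length 1.43 Å at the transition state, C1-C2 measuring 1.39 Å at the transition state and C2-C5 measuring 2.25 Å at the transition state. The guess of 2.30 Å for C2-C5 lay 0.05 Å too long. The potential was built to copy ωB97M-V/def2-TZVPD. To match DFT on like steps, the energy of the separated reactants was raised by four tenths of a kcal/mol.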